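What happens to the barrier when the open acetal next to this ketone's carbonyl is tied into a ring?

Let us begin with the drawing. Here is the dimethoxymethyl member: `[BH3-:1][NH3+:3].COC(OC)[C:2](C1CC1)=[O:8]>>[BH2:1][NH2:3].COC(OC)[C@@H:2](C1CC1)[OH:8]`. The carbonyl carbon C2 carries a cyclopropyl ring and a carbon bearing two methoxy groups. In the other ketone, `[O:8]=[C:2](C1CC1)C1OCCO1`, the cyclopropyl ring stays and the two oxygens are tied together into a five-membered ring, the 1,3-dioxolan-2-yl group. So the change sits on C2, an atom that gains a bond. Look at what moves: H1 passes from B1 to C2 while H3 passes from N3 to O8. H1-C2 and H3-O8 form, and B1-H1 and H3-N3 break.

The forecaster reasoned that the two groups would draw on C2 to a similar degree, and that any difference would have to come from shape. It reasoned that the ring would lock the oxygens and limit how well either could line up with the nitrogen end of the reagent. It argued that the methoxy arms could rotate independently, so that one oxygen could turn toward a hydrogen on nitrogen. The forecaster concluded that the dimethoxymethyl member would have the lower barrier, and it guessed a value for the gap.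

The level is ωB97M-V/def2-TZVP//B3LYP-D3(BJ)/def2-SVP in the gas phase and the energies are given in electronic energy, unless something else is named; a barrier is counted from the separated molecules. The blind forecast that the dimethoxymethyl member would have the lower barrier does not hold: the barrier in electronic energy above the separated molecules at ωB97M-V/def2-TZVP//B3LYP-D3(BJ)/def2-SVP in the gas phase for the dimethoxymethyl member, 5.0 kcal/mol, is higher than that for the 1,3-dioxolan-2-yl member, 3.2 kcal/mol. As for the size of the gap, the blind forecast of 1.5 kcal/mol for the gap by which the dimethoxymethyl member would lie below the other, both barriers taken in electronic energy above the separated molecules at ωB97M-V/def2-TZVP//B3LYP-D3(BJ)/def2-SVP in the gas phase, came out 3.3 kcal/mol too large. Between the two members themselves, the barrier in electronic energy above the separated molecules at ωB97M-V/def2-TZVP//B3LYP-D3(BJ)/def2-SVP in the gas phase of the dimethoxymethyl member lies 1.8 kcal/mol above that of the 1,3-dioxolan-2-yl member.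

Now to the transition states. The bond orders are of Wiberg's kind, in the IAO basis and the charges are IAO charges, at B3LYP-D3(BJ)/def2-SVP. For the bonds around H1, B1-H1 and H1-C2 are about equally far along at the transition state of the 1,3-dioxolan-2-yl member, and B1-H1 and H1-C2 are about equally far along at the transition state of the dimethoxymethyl member. For the bonds around H3, H3-O8 and H3-N3 are about equally far along at the transition state of the 1,3-dioxolan-2-yl member, and H3-O8 and H3-N3 are about equally far along at the transition state of the dimethoxymethyl member. On the place of the saddle point along the path, the transition state is central in both members. Across the reacting atoms, the two members are about the same in the mean share of their change in bond order that the four forming and breaking bonds have made, the charge on H3, the charge on N3, the charge on B1, the charge on H1, the charge on C2, the charge on O8 and the synchronicity, all at the transition state.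

At the end of the step, the reaction energy in electronic energy between the separate, relaxed molecules of the two sides at ωB97M-V/def2-TZVP//B3LYP-D3(BJ)/def2-SVP in the gas phase for the 1,3-dioxolan-2-yl member, -22.8 kcal/mol, and that for the dimethoxymethyl member, -22.5 kcal/mol, are about the same. Last comes the barrier at the level of the geometries: the barrier in electronic energy above the separated molecules at B3LYP-D3(BJ)/def2-SVP in the gas phase for the 1,3-dioxolan-2-yl member, -3.6 kcal/mol, is lower than that for the dimethoxymethyl member, -1.2 kcal/mol.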